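`CCC(=O)C[N:9](C)C.[CH3:5][F:1]`

N9 is a tertiary amine nitrogen: it carries two methyl groups and a methylene carbon, and that methylene is bonded to a ketone carbonyl whose other side is an ethyl group. The partner has one carbon: C5 is a methyl carbon carrying three hydrogens and F1. As drawn: `CCC(=O)C[N:9](C)C.[CH3:5][F:1]>>CCC(=O)C[N+:9](C)(C)[CH3:5].[F-:1]`. The step drawn here, read from left to right, is a Menshutkin reaction (an amine with an alkyl halide). So N9-C5 forms, C5-F1 breaks, the nitrogen ends up with four carbons and a positive charge, and F1 leaves as fluoride.

The forecaster reasoned that the carbonyl two bonds from N9 would pull electron density away inductively and weaken the nitrogen somewhat as a nucleophile. The small methyl groups should offer little resistance at the transition state. Fluoride should be the real trouble, a poor leaving group with a strong carbon-fluorine bond and its charge on a small atom. The forecaster expected that leaving group to push the barrier up even with the medium stabilising the emerging charges. The forecaster reasoned that the medium would stabilise both ions and especially the small fluoride. Trading a strong carbon-fluorine bond for a carbon-nitrogen bond while making two ions should still leave the step uphill. The carbonyl near N9 was thought to destabilise the cation slightly.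

Time for energies. What follows is electronic energy at ωB97M-V/def2-TZVP on geometries from B3LYP-D3(BJ)/ma-def2-SVP (with p functions on hydrogen) in a conductor-like polarizable continuum model of acetonitrile wherever nothing else is named, with each barrier counted from the separated molecules; the geometries were optimised in that medium too. The saddle point of this step has a barrier in electronic energy above the separated molecules at ωB97M-V/def2-TZVP//B3LYP-D3(BJ)/ma-def2-SVP (with p functions on hydrogen) in a conductor-like polarizable continuum model of acetonitrile that comes to 22.0 kcal/mol. The blind forecast of 33.0 kcal/mol for the barrier in electronic energy above the separated molecules at ωB97M-V/def2-TZVP//B3LYP-D3(BJ)/ma-def2-SVP (with p functions on hydrogen) in a conductor-like polarizable continuum model of acetonitrile came out 11.0 kcal/mol too high.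

That is only one way to quote the same saddle point, so I go through the others in order, starting from the bare electronic energy. With zero-point energy included, the step has a barrier in electronic energy with zero-point energy above the separated molecules at ωB97M-V/def2-TZVP//B3LYP-D3(BJ)/ma-def2-SVP (with p functions on hydrogen) in a conductor-like polarizable continuum model of acetonitrile that comes to 23.3 kcal/mol. Enthalpy is next, with a barrier in enthalpy above the separated molecules at ωB97M-V/def2-TZVP//B3LYP-D3(BJ)/ma-def2-SVP (with p functions on hydrogen) in a conductor-like polarizable continuum model of acetonitrile that comes to 23.0 kcal/mol. Free energy comes next, where the harmonic treatment has a barrier in free energy (harmonic, 1 atm) above the separated molecules at ωB97M-V/def2-TZVP//B3LYP-D3(BJ)/ma-def2-SVP (with p functions on hydrogen) in a conductor-like polarizable continuum model of acetonitrile that comes to 33.7 kcal/mol. Treating the low modes differently, the same saddle point has a barrier in free energy (low modes after Grimme, 1 atm) above the separated molecules at ωB97M-V/def2-TZVP//B3LYP-D3(BJ)/ma-def2-SVP (with p functions on hydrogen) in a conductor-like polarizable continuum model of acetonitrile that comes to 34.2 kcal/mol. The standard state is the reference concentration or pressure at which every dissolved species is taken when its free energy is counted. Switching the standard state, the harmonic treatment has a barrier in free energy (harmonic, 1 M) above the separated molecules at ωB97M-V/def2-TZVP//B3LYP-D3(BJ)/ma-def2-SVP (with p functions on hydrogen) in a conductor-like polarizable continuum model of acetonitrile that comes to 31.8 kcal/mol. The low-mode treatment at that standard state has a barrier in free energy (low modes after Grimme, 1 M) above the separated molecules at ωB97M-V/def2-TZVP//B3LYP-D3(BJ)/ma-def2-SVP (with p functions on hydrogen) in a conductor-like polarizable continuum model of acetonitrile that comes to 32.3 kcal/mol. Seen from the functional used for the geometries, going from electronic energy to free energy (harmonic, 1 M) at B3LYP-D3(BJ)/ma-def2-SVP (with p functions on hydrogen) in a conductor-like polarizable continuum model of acetonitrile raises the barrier, counted from the separated molecules, by 9.8 kcal/mol.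

Now the level of theory, with the same structures throughout. The barrier in electronic energy above the separated molecules in a conductor-like polarizable continuum model of acetonitrile, always with the saddle point and the minima on both sides as optimised at B3LYP-D3(BJ)/ma-def2-SVP (with p functions on hydrogen), comes to 16.1 kcal/mol at B3LYP-D3(BJ)/ma-def2-SVP (with p functions on hydrogen), 18.5 kcal/mol at B3LYP-D3(BJ)/def2-TZVP, 23.5 kcal/mol at M06-2X/def2-TZVP, 21.3 kcal/mol at PBE0-D3(BJ)/def2-TZVP and 22.0 kcal/mol at ωB97M-V/def2-TZVP.

Last, where the step leads. The ends of the path show a 2.5 kcal/mol reaction energy in electronic energy between the minima at the two ends of the path at ωB97M-V/def2-TZVP//B3LYP-D3(BJ)/ma-def2-SVP (with p functions on hydrogen) in a conductor-like polarizable continuum model of acetonitrile. The same ends show a -6.5 kcal/mol reaction energy in electronic energy between the minima at the two ends of the path at B3LYP-D3(BJ)/ma-def2-SVP (with p functions on hydrogen) in a conductor-like polarizable continuum model of acetonitrile. The separated sides show a 6.4 kcal/mol reaction energy in electronic energy between the separate, relaxed molecules of the two sides at ωB97M-V/def2-TZVP//B3LYP-D3(BJ)/ma-def2-SVP (with p functions on hydrogen) in a conductor-like polarizable continuum model of acetonitrile. The blind forecast of 9.0 kcal/mol for the reaction energy in electronic energy between the separate, relaxed molecules of the two sides at ωB97M-V/def2-TZVP//B3LYP-D3(BJ)/ma-def2-SVP (with p functions on hydrogen) in a conductor-like polarizable continuum model of acetonitrile came out 2.6 kcal/mol too high. The def2-TZVP basis has no diffuse functions, and so puts the fluoride ion too high in energy. B3LYP-D3(BJ)/ma-def2-SVP has them, and is the better guide here: it gives this step an electronic reaction energy of -6.5 kcal/mol between the two ends of the path, which is downhill, not uphill.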